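Two bonds have to be made in `COC(=O)[C:5]#[N+:2][S-:6].C[CH:4]=[O:1]>>COC(=O)[C:5]1=[N:2][S:6][O:1][C@@H:4]1C`: C5-C4 joins the carbon bearing the ester group to the carbonyl carbon, and S6-O1 joins the sulfur to the carbonyl oxygen. Nothing leaves either molecule, and the drawing shows no bond that goes entirely. C4-O1 drops to a single bond, while C5-N2, drawn triple on the left, is drawn double on the right. The formal charges on N2 and S6 are gone from the drawn product. That product is a five-membered ring of C5, N2, S6, O1 and C4, with the ester group on C5 and the methyl group on C4. The step drawn here, read from left to right, is a 1,3-dipolar cycloaddition of a nitrile sulfide to a carbonyl group. This way round is one of two ways in which these two partners could add; calculation alone does not settle which way such partners take in an experiment.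

The saddle point and the minima on both sides were optimised at B3LYP-D3(BJ)/def2-SVP, and each further level here is a single point on those geometries. How high does the saddle point stand at each level? What energy separates the ring from the starting molecules? And how far apart do the levels place this one saddle point? Unless something else is named, barriers are counted from the separated molecules and given in electronic energy, in the gas phase, at B3LYP-D3(BJ)/def2-SVP.

For the level of the optimisation, the calculation arrives at a barrier of 12.0 kcal/mol at B3LYP-D3(BJ)/def2-SVP in the gas phase, in electronic energy, above the separated molecules. The second level assigns the same saddle point a barrier of 16.9 kcal/mol at M06-2X/6-311+G(d,p)//B3LYP-D3(BJ)/def2-SVP in the gas phase, in electronic energy, above the separated molecules. The third level assigns it a barrier of 17.9 kcal/mol at ωB97X-D/def2-TZVP//B3LYP-D3(BJ)/def2-SVP in the gas phase, in electronic energy, above the separated molecules.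

Now the ring itself, set against the starting molecules. The level of the optimisation assigns the step a -20.7 kcal/mol reaction energy at B3LYP-D3(BJ)/def2-SVP in the gas phase, in electronic energy, between the separate, relaxed molecules of the two sides. From the second level comes a -25.0 kcal/mol reaction energy at M06-2X/6-311+G(d,p)//B3LYP-D3(BJ)/def2-SVP in the gas phase, in electronic energy, between the separate, relaxed molecules of the two sides. From the third comes a -27.8 kcal/mol reaction energy at ωB97X-D/def2-TZVP//B3LYP-D3(BJ)/def2-SVP in the gas phase, in electronic energy, between the separate, relaxed molecules of the two sides.

That leaves the distance between the levels at the saddle point, taken in the same order. With B3LYP-D3(BJ)/def2-SVP as the reference, M06-2X/6-311+G(d,p)//B3LYP-D3(BJ)/def2-SVP gives a barrier, counted from the separated molecules, that is 4.9 kcal/mol higher, in electronic energy in the gas phase. For the remaining level, with B3LYP-D3(BJ)/def2-SVP as the reference, ωB97X-D/def2-TZVP//B3LYP-D3(BJ)/def2-SVP gives a barrier, counted from the separated molecules, that is 5.9 kcal/mol higher, in electronic energy in the gas phase.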